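Take the reaction as drawn, `O[CH:1]=[O:6].CC(C)[CH3:2]>>CC(C)[CH2:2][CH:1](O)[OH:6]`, and look at what sits on the reacting atoms. One molecule, `O[CH:1]=[O:6]`, is formic acid: C1 carries a hydroxyl group and one hydrogen beside its double bond to O6. The other, `CC(C)[CH3:2]`, is isobutane: C2 is one of its three methyl carbons, H2 is one of the three hydrogens on it, and the neighbouring carbon bears the other two methyl groups and one hydrogen. The class of this step gathers steps that start from two molecules, drawn from a public data set and recomputed at one level, in each of which, as here, a carbon-carbon bond forms, a hydrogen-oxygen bond forms, a carbon-hydrogen bond breaks and a carbon-oxygen double bond becomes a single bond. The sorting looks at the changing bonds and at which of them share an atom, at nothing beyond in the molecules; the members hold up to 10 non-hydrogen atoms. Which bonds change here, and between which atoms? Start with H2, the hydrogen that changes its partner. C2-H2 breaks and O6-H2 forms in the same step, so the hydrogen from the methyl carbon ends on the oxygen of the double bond. What does C2 bond to in its place? You find it at C1: C1-C2 forms, a new carbon-carbon bond. C1-O6 drops to a single bond. How are the reacting atoms linked at the saddle point? They form a ring of four atoms, in the order C1, C2, H2, O6. What is new in the product, `CC(C)[CH2:2][CH:1](O)[OH:6]`? C1 bears two hydroxyl groups, one hydrogen and a new carbon neighbour, and C2 has become a methylene group joining C1 to the carbon with the two methyl groups. The two barriers told here count from the separated molecules; in this class two molecules meet at the saddle point; all at B3LYP-D3(BJ)/def2-SVP, geometries and harmonic frequencies too, as ideal gases at 298.15 K and 1 atm each. Zero-point energy, thermal enthalpy and entropy all change on the way up; the first two changes, and minus the temperature times the third, make the electronic barrier a free energy of activation. This step has an electronic barrier of 78.0 kcal/mol; in free energy it stands at 86.9 kcal/mol: a correction of +8.9 kcal/mol. +11.5 kcal/mol is the entropy term by itself: where two molecules moved and turned freely, one unit does so at the saddle point, and the rest has become vibration. The class is counted over 86 steps: their median correction is +9.3 kcal/mol, and four in five of them fall between +7.4 kcal/mol and +10.7 kcal/mol; the step told here lies inside that range. A margin of 1.9 kcal/mol around the electronic barrier plus 9.3 kcal/mol took in at least four in five of these steps: keep it for a further step. Here: 78.0 kcal/mol plus 9.3 kcal/mol makes 87.3 kcal/mol, against 86.9 kcal/mol computed: 0.4 kcal/mol apart, inside the margin.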